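The forecaster saw the two structures and the bonds that change, along with the level and the medium, and it saw no number from the calculation. The reaction as drawn is `F/[CH:3]=[CH:1]/[CH:4]=[CH2:2].Clc1ccccc1[CH:8]=[O:6]>>F[C@@H:3]1[CH:1]=[CH:4][CH2:2][O:6][C@@H:8]1c1ccccc1Cl`. The step drawn here, read from left to right, is a hetero-Diels-Alder reaction of a diene with a heterodienophile. Partner A is `[CH2:2]=[CH:4]/[CH:1]=[CH:3]/F`, which bears C1, C2, C3 and C4, and partner B is `[O:6]=[CH:8]c1ccccc1Cl`, which bears O6 and C8. C3 carries the fluorine, and C8 carries the chlorinated aryl ring. Two bonds form, C3-C8 and C2-O6, and a six-membered ring closes around one oxygen. In the product C1-C4 rises to a double bond. C3-C1 drops to a single bond, C4-C2 drops to a single bond and C8-O6 drops to a single bond.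

The forecaster judged that an aldehyde carbonyl would be a poor dienophile. It reasoned that the strong polarized carbon-oxygen double bond would charge an enthalpic price. It argued that two molecules becoming one would lose entropy and pay for that in free energy. The aryl ring should make this carbonyl less electrophilic than that of a simple alkyl aldehyde. The fluorine on C3 was thought to leave the diene only mildly perturbed. The forecaster reasoned that C8 would be the electrophilic site and that the oxygen would be the poorer partner for bond formation. It expected C3-C8 to be the shorter forming bond at the transition state and C2-O6 to be noticeably longer. The forecaster concluded that a mildly exergonic step with a costly climb should have a central transition state.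

Energies come next. Here the level is ωB97M-V/def2-TZVP//B3LYP-D3(BJ)/def2-SVP in the gas phase, energies are told in free energy (low modes after Grimme, 1 M) and a barrier is measured from the separated molecules, save where something else is named. From one side of the arrow to the other the calculation arrives at a -8.7 kcal/mol reaction energy in free energy (low modes after Grimme, 1 M) between the separate, relaxed molecules of the two sides at ωB97M-V/def2-TZVP//B3LYP-D3(BJ)/def2-SVP in the gas phase. Then comes the cost of reaching the saddle point, partner by partner. The 28.4 kcal/mol of electronic energy to distort partner A, the 11.6 kcal/mol of electronic energy to distort partner B and the electronic interaction energy of -20.1 kcal/mol between them add up to the barrier of 19.9 kcal/mol in electronic energy above the separated molecules at B3LYP-D3(BJ)/def2-SVP in the gas phase. Now the height of the climb in free energy. The barrier in free energy (low modes after Grimme, 1 M) above the separated molecules in the gas phase, always with the saddle point and the minima on both sides as optimised at B3LYP-D3(BJ)/def2-SVP, comes to 34.2 kcal/mol at B3LYP-D3(BJ)/def2-SVP, 43.4 kcal/mol at B3LYP/6-31G(d), 38.1 kcal/mol at M06-2X/6-311+G(d,p), 38.3 kcal/mol at ωB97X-D/def2-SVP and 40.0 kcal/mol at ωB97M-V/def2-TZVP. The blind forecast of 37.0 kcal/mol for the barrier in free energy (low modes after Grimme, 1 M) above the separated molecules at ωB97M-V/def2-TZVP//B3LYP-D3(BJ)/def2-SVP in the gas phase proved 3.0 kcal/mol too low.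

The transition state is endo, with the reacting atoms in a ring of six. The new carbon-carbon bond settles at a C3-C8 distance of 1.55 Å at the product end of the path, and the optimised saddle point has a C3-C8 distance of 2.12 Å at the transition state. The forecast of 2.05 Å for C3-C8 proved 0.07 Å too short, which counts as a hit. On the oxygen side the product has a C2-O6 distance of 1.41 Å at the product end of the path, and the saddle point has a C2-O6 distance of 1.92 Å at the transition state. The forecast of 2.28 Å for C2-O6 proved 0.36 Å too long.

Next, bonding and charge. The bond orders are of Wiberg's kind, in the IAO basis and the charges are IAO charges, at B3LYP-D3(BJ)/def2-SVP. The gap from the HOMO of partner A to the LUMO of partner B at B3LYP-D3(BJ)/def2-SVP, 4.3 eV, is smaller than the gap from the HOMO of partner B to the LUMO of partner A at B3LYP-D3(BJ)/def2-SVP, 6.3 eV. At the saddle point, partner A has given up 0.21 e of charge at the transition state, and partner B has taken up 0.21 e of charge at the transition state. The two new bonds stand at a C3-C8 bond order of 0.40 at the transition state and a C2-O6 bond order of 0.44. The diene carbons show a C1-C4 bond order of 1.45 and a C3-C1 bond order of 1.37. The chain also carries a C4-C2 bond order of 1.40, and the carbonyl has a C8-O6 bond order of 1.39. Counted against both ends of the path, C3-C8 has made 43% of its change in bond order, and C2-O6 has made 45% of its change in bond order. C2-O6 and C3-C8 are about equally far along at the transition state. The path has a single stage. The two forming bonds have made 44% of their change in bond order on average at the transition state. The blind forecast that the transition state would be central holds: the transition state is central.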